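`N#C[c:2]1[cH:5][cH:7]o[cH:3]1.N/C(=[O+]/[B-](Cl)(Cl)Cl)[CH:9]=[CH2:4]`

The ring of atoms in which the bonds change runs C7, C9, C4, C3, C2, C5: at the saddle point these six reacting atoms close a cycle. Four of them come from the furan `N#C[c:2]1[cH:5][cH:7]o[cH:3]1`, where C7 and C3 are the two carbons next to the ring oxygen, C2 bears the cyano group and C5 stands between C2 and C7. The other two, C9 and C4, are the vinyl carbons of the acrylamide `N/C(=[O+]/[B-](Cl)(Cl)Cl)[CH:9]=[CH2:4]`, whose carbonyl oxygen is bound to boron trichloride and carries the formal positive charge, with the negative one on boron. C4 is the methylene end, and C9 bears the amide carbon.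

Read from the drawn structures, two bonds form: C7-C9 is a new bond, and C3-C4 is a new bond. C9-C4 drops to a single bond. The product `N#C[C:2]1=[CH:5][C@H:7]2O[C@@H:3]1[CH2:4][C@@H:9]2/C(N)=[O+]\[B-](Cl)(Cl)Cl` has an oxygen bridge between C7 and C3, and its remaining ring double bond lies between C2 and C5. The located saddle point is the exo one, with the acrylamide s-trans and boron syn.

All stationary points, namely the saddle point, the two separate reactants and the product, were optimised at B3LYP-D3(BJ)/def2-SVP in the gas phase. How high is the climb at the geometry's own level? What does each of the other two levels give on the same set of structures, and how does the reaction energy come out at each?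

For what follows, energies are given in electronic energy at B3LYP-D3(BJ)/def2-SVP in the gas phase, unless something else is named, and a barrier is counted from the separated molecules. The optimisation level yields a barrier of 6.1 kcal/mol in electronic energy above the separated molecules at B3LYP-D3(BJ)/def2-SVP in the gas phase. Across the step it returns a reaction energy of -17.4 kcal/mol in electronic energy between the separate, relaxed molecules of the two sides at B3LYP-D3(BJ)/def2-SVP in the gas phase.

The next level is a single point on these structures, and the result is a barrier of 16.2 kcal/mol in electronic energy above the separated molecules at B3LYP/6-31G(d)//B3LYP-D3(BJ)/def2-SVP in the gas phase. As for the shift, set against B3LYP-D3(BJ)/def2-SVP, B3LYP/6-31G(d)//B3LYP-D3(BJ)/def2-SVP raises the barrier, counted from the separated molecules, by 10.1 kcal/mol, both in electronic energy in the gas phase. For the whole step the same single points give a reaction energy of -9.8 kcal/mol in electronic energy between the separate, relaxed molecules of the two sides at B3LYP/6-31G(d)//B3LYP-D3(BJ)/def2-SVP in the gas phase.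

The third level, again as single points, leads to a barrier of 7.1 kcal/mol in electronic energy above the separated molecules at PBE0-D3(BJ)/def2-TZVP//B3LYP-D3(BJ)/def2-SVP in the gas phase. Its value for the step as a whole is a reaction energy of -21.7 kcal/mol in electronic energy between the separate, relaxed molecules of the two sides at PBE0-D3(BJ)/def2-TZVP//B3LYP-D3(BJ)/def2-SVP in the gas phase.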